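In `Fc1ccc([C:6]2(c3ccc(F)cc3)[N:9]=[N:2][CH2:3][S:7]2)cc1>>Fc1ccc([C-:6](c2ccc(F)cc2)[S+:7]=[CH2:3])cc1.[N:9]#[N:2]` two bonds have to break, C3-N2 and N9-C6, and no pair of atoms that stands apart in the reactant ends up joined. As drawn, from left to right, this step is a loss of dinitrogen from a 2,5-dihydro-1,3,4-thiadiazole to a reactive thiocarbonyl ylide, which goes on to a thiirane in the Barton-Kellogg olefination.

Start with the reactant, `Fc1ccc([C:6]2(c3ccc(F)cc3)[N:9]=[N:2][CH2:3][S:7]2)cc1`: a neutral five-membered ring of one sulfur, two nitrogens and two carbons. Going round it: C6, N9, N2, C3, S7, and back to C6. The ring's one double bond is N2-N9, and neither nitrogen carries a substituent; N2 has C3 as its other neighbour, N9 has C6. C3 is a methylene carbon between N2 and S7. S7 is a neutral sulfur with two ring neighbours, C3 and C6. All the substitution of the ring sits on C6, which has no hydrogen: its four bonds go to N9, S7 and the two para-fluorophenyl groups, and these two groups are alike as drawn.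

Now the cuts. With C3-N2 and N9-C6 gone, N2 and N9 leave the ring as one unit, and one molecule has become two. N2-N9 rises to a triple bond in the free dinitrogen, `N#N`. The other product is the open chain `[CH2:3]=[S+:7][C-:6](c1ccc(F)cc1)c1ccc(F)cc1`, with no ring left apart from the two aryl rings. In it C3-S7 rises to a double bond, which makes C3 a terminal methylene end. S7 now bears a formal positive charge, and C6, with three bonds, a formal negative charge.

Both barriers count from the reactant at its lowest located minimum, at B3LYP-D3(BJ)/def2-SVP, with geometries and harmonic frequencies of that level, as an ideal gas at 298.15 K and 1 atm; in this class one molecule passes through the saddle point. A free energy of activation holds more than the electronic barrier: the changes in zero-point energy and thermal enthalpy, and the entropy change times minus the temperature. The correction of -2.1 kcal/mol carries this step's electronic barrier, 19.6 kcal/mol, to the barrier in free energy, 17.5 kcal/mol. The entropy term alone comes to -0.1 kcal/mol: a single molecule keeps its translation and nearly all its rotation on the way to the saddle point. The corrections of 36 counted steps of the class have a median of -2.4 kcal/mol; four fifths lie from -3.5 kcal/mol to -1.8 kcal/mol; the step told here lies inside that range. Once 2.4 kcal/mol was taken off, the electronic barrier came within the margin, 1.1 kcal/mol, of the barrier in free energy in at least four of five counted steps; estimate a further step likewise. Here: 17.2 kcal/mol with the median correction, 17.5 kcal/mol by the calculation: 0.3 kcal/mol apart, inside the margin.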